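`[CH2:2]=[N+:7]=[N-:5].CS/[CH:3]=[CH:8]/C>>CS[C@@H:3]1[N:5]=[N:7][CH2:2][C@H:8]1C`

`[CH2:2]=[N+:7]=[N-:5].C/[CH:8]=[CH:3]/C>>C[C@H:8]1[CH2:2][N:7]=[N:5][C@@H:3]1C`

Taken from left to right as drawn, each of the two reactions is a 1,3-dipolar cycloaddition of a diazo compound to an alkene.

The methylthio member and the methyl member start from the same diazo compound on the left-hand side, with C2 double-bonded to N7, N7 double-bonded to N5, a plus charge on N7 and a minus charge on N5. Its partner in each is an alkene with a C8-C3 double bond and a methyl group on C8. On the right-hand side of both stands a neutral ring of five atoms: C2, N7, N5, C3 and C8. The ring has two bonds that the left-hand side lacks: C2-C8 forms and N5-C3 forms. C2-N7 drops to a single bond, and C8-C3 drops to a single bond. The one group that changes is the one on C3: methylthio, joined through sulfur, in the methylthio member, and methyl in the methyl member. On the left-hand side it sits on an alkene carbon; on the right-hand side it sits on the ring carbon bonded to N5. On both sides, it stands on an atom whose bonds change.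

Both reaction energies are defined alike: the difference between the separate, relaxed molecules of the two sides, with the left-hand side subtracted; lower means further towards the negative; at 1.0 kcal/mol or less apart, two reaction energies are too close to call; neither the kind of energy nor the level changes: each number is an electronic reaction energy at B3LYP-D3(BJ)/def2-SVP; the same structures, those optimised in the gas phase, are used in both media.

In the gas phase the methylthio member shows a reaction energy of -32.8 kcal/mol, the methyl member one of -33.0 kcal/mol; the two differ by 0.2 kcal/mol: too close to call.

The methylthio member has a reaction energy of -33.9 kcal/mol in a conductor-like polarizable continuum model of acetonitrile, the methyl member one of -35.3 kcal/mol; the two differ by 1.4 kcal/mol, with the methyl member the lower.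

The difference, the methyl member's reaction energy less the methylthio member's, is what a formal exchange would cost or give: the methyl member's reaction forwards together with the methylthio member's backwards.

Between the gas phase and the conductor-like model of acetonitrile the shifts in reaction energy are -1.1 kcal/mol for the methylthio member, -2.3 kcal/mol for the methyl member; with its sign, the difference is -0.2 kcal/mol before and -1.4 kcal/mol after the change, 1.2 kcal/mol apart.

The count for this class covers 132 pairs built from 150 reactions: the median shift of a reaction energy is 1.6 kcal/mol in size, the median change of a difference 0.6 kcal/mol; eight in ten differences change by 1.3 kcal/mol or less; a lower member is named in the gas phase in 92 pairs; in the conductor-like model of acetonitrile that member stays lower in 84, gives way in none, and the call is too close in 8; the pairs counted for the class include this pair.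

Given a further pair from this class, carry the difference in the gas phase over unchanged; eight times out of ten the difference in the conductor-like model of acetonitrile lies within 1.3 kcal/mol of that; the ranking is kept in 84 of 92 ranked pairs; single reaction energies are shifted at least twice as much, 1.6 kcal/mol against 0.6 kcal/mol in the median; whether the continuum model is right in itself, these counts do not say.

This pair: a change of 1.2 kcal/mol in the difference, within the 1.3 kcal/mol that covers eight pairs in ten; no ranking can be given in the gas phase; in the conductor-like model of acetonitrile the methyl member is the lower.

How often such an estimate holds was counted on some computed cases of the class; for further cases it may hold less often.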